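`N#Cc1ccc(/[CH:8]=[CH:9]\[CH2:5][N:1]=[N+:3]=[N-:7])cc1`

Two bonds to track, N7-C8 and N1-C5, in the reaction as drawn: `N#Cc1ccc(/[CH:8]=[CH:9]\[CH2:5][N:1]=[N+:3]=[N-:7])cc1>>N#Cc1ccc([C@H:8]([CH:9]=[CH2:5])[N:7]=[N+:3]=[N-:1])cc1`. As drawn, from left to right, this step is a [3,3]-sigmatropic shift of an allylic azide (Winstein rearrangement).

The reactant is a benzene ring with a cyano group and, para to it, a three-carbon chain. C8 is the chain carbon attached to the ring, C9-C8 is the alkene, drawn cis, and C5 is the methylene carbon that holds the azide through N1. The azide nitrogens run N1, N3, N7, with N7 as the free end. As drawn, N7 carries the formal negative charge and N3 the formal positive one.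

The product is an isomer of the reactant: a terminal alkene with the azide on C8. N7-C8 is the new bond, and N1-C5 is gone. C5-C9 rises to a double bond, and C9-C8 drops to a single bond. N7 is the attached end of the azide on the product side, formally neutral, while N1 is the free end and carries the formal negative charge. C8, an alkene carbon in the reactant, is a stereocentre in the product, drawn with one defined configuration. The substituent at C8 is the cyano-bearing ring, and C5 and C9 carry hydrogen alone as substituents.

A single level serves throughout, B3LYP-D3(BJ)/def2-SVP in the gas phase, for geometries and harmonic frequencies too; throughout this class one molecule becomes another; the two reaction energies told here are taken between the reactant and the product, each at its lowest located minimum, as the product side's energy less the reactant side's. In electronic energy the reaction energy is 2.7 kcal/mol, with zero-point energy 1.9 kcal/mol: this step's correction comes to -0.8 kcal/mol. Every vibration keeps some energy even at absolute zero, its zero-point energy; as many molecules leave as entered, and what changes is how stiff the vibrations are. Whatever the class, over 14,077 computed steps in which one molecule becomes another, the largest with 26 non-hydrogen atoms, the correction has a median of 0.0 kcal/mol, and four in five lie between -0.9 kcal/mol and +1.8 kcal/mol; for a step whose class is not counted, that gives: the electronic reaction energy as it stands, margin 1.8 kcal/mol. In this one class 108 steps are counted: median correction -0.5 kcal/mol, four fifths of them between -0.9 kcal/mol and -0.3 kcal/mol; the step told here stands inside that range. To estimate the reaction energy with zero-point energy of a further step of this class, take 0.5 kcal/mol off its electronic reaction energy and allow 0.4 kcal/mol, as far as that range reaches from the median; what the margin covers is the correction's spread, not the error of a reaction energy. On this step the coarser rule adds nothing: 2.7 kcal/mol against 1.9 kcal/mol computed, 0.8 kcal/mol apart, inside the coarser rule's margin of 1.8 kcal/mol. Worked with the class's median, 2.7 kcal/mol less 0.5 kcal/mol comes to 2.2 kcal/mol, 0.3 kcal/mol from the computed 1.9 kcal/mol, inside the class's margin of 0.4 kcal/mol; the nearer estimate is the class's.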